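Begin with the ring of atoms in which the bonds change, and read it off the reaction as drawn: `C[N-:6][N+:5]#[C:9]C(F)(F)F.CC(=O)O[CH:1]=[CH2:8]>>CC(=O)O[C@@H:1]1[N:6](C)[N:5]=[C:9](C(F)(F)F)[CH2:8]1`. At the saddle point the reacting atoms form a ring of five: N6, N5, C9, C8 and C1. As drawn, from left to right, this step is a 1,3-dipolar cycloaddition of a nitrile imine to an alkene.

What are the two molecules? The left-hand one, `C[N-:6][N+:5]#[C:9]C(F)(F)F`, has a backbone that runs N6, N5, C9. N6 carries the formal negative charge and a methyl group. N5 carries the formal positive charge, stands between N6 and C9, and bears no group of its own. C9 is joined to N5 by a triple bond as drawn, and it bears a trifluoromethyl group.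

The right-hand one, `[CH2:8]=[CH:1]OC(C)=O`, is vinyl acetate. C1 and C8 are its two alkene carbons, joined by a double bond. C1 carries one hydrogen and the oxygen of the acetate group. C8 is a methylene end, with only hydrogens on it.

Which atom goes to which? Read the labels in the product, `CC(=O)O[C@H:1]1[CH2:8][C:9](C(F)(F)F)=[N:5][N:6]1C`. C9 forms a new bond to C8, and N6 forms a new bond to C1. Those are the two bonds that form. The carbon with the trifluoromethyl group thus ends up bonded to the methylene end, and the nitrogen with the methyl group ends up bonded to the carbon with the acetate oxygen.

What becomes of the multiple bonds? C9-N5 drops to a double bond, and C8-C1 drops to a single bond. Both molecules stay whole in the product, and the formal charges on N6 and N5 are gone as drawn.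

Now walk around the product. N6, N5, C9, C8 and C1 close a five-membered ring. N6 keeps its methyl group and is joined to N5 and C1. C9 keeps its trifluoromethyl group and is joined to N5 by the double bond. C8 is a methylene group between C9 and C1. C1 keeps its hydrogen and the acetate oxygen, which gives it four different neighbours, and the product is drawn with a defined configuration there.

How far have the two new bonds come at the saddle point, and where does this step stand among its like?

A bond's progress is the share made of its change in Wiberg bond order from end to end of the path; the energies, electronic, in the gas phase, at B3LYP-D3(BJ)/def2-SVP, count from the complex of the two partners. The barrier comes to 8.0 kcal/mol, the reaction energy to -66.0 kcal/mol. The saddle point has C9-C8 at 2.30 Å (bond order 0.24) and N6-C1 at 2.55 Å (bond order 0.16). 20%: so far, on the mean, the two forming bonds have come at the saddle point; over 273 steps of the class, computed alike, the median is 23%, and the middle eight tenths run from 19% to 26%: this step lies at the lower edge of that span, within a point of its end. Halved at the median of their reaction energies, -56.0 kcal/mol, these steps show a median of 22% at the saddle points of the more downhill half and of 25% in the other half: in this class the bonds have come less far at the saddle points of the more downhill steps; this step is of the more downhill half. Beside two other classes computed alike, from the most downhill on, each with its median reaction energy and the median of how far the bonds have come at its saddle points: this step's class, 273 steps: -56.0 kcal/mol, 23%; a cycloreversion of a primary ozonide to a carbonyl oxide and a carbonyl compound, 32 steps: -10.1 kcal/mol, 54%; a cheletropic loss of carbon monoxide from a cyclic ketone to a diene, 333 steps: +28.4 kcal/mol, 58%. On a next step of this step's class allow for 4 points to either side of the class's median: eight of ten or more of its steps lie within that; less far the more downhill that next step is.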